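The groups can be read off the drawing: `Cc1cccc([C:9]#[N+:7][S-:4])c1.C[C:5]#[CH:1]>>Cc1cccc(-[c:9]2[n:7][s:4][cH:1][c:5]2C)c1`. C9 carries a benzene ring, and that ring has a methyl group meta to C9. C9 is triple-bonded to N7, and N7 carries S4; the drawing puts a positive charge on N7 and a negative charge on S4. No hydrogen or other group stands on N7 or S4. The partner is propyne. Its inner alkyne carbon, C5, carries a methyl group, its end carbon, C1, carries one hydrogen, and a triple bond joins the two. The reaction ties the two molecules to each other at both ends: C9-C5 forms on one side, between the carbon that holds the benzene ring and the carbon that holds the methyl group, and S4-C1 forms on the other, between the sulfur and the end carbon of the alkyne. C9-N7 and C5-C1, triple bonds in the starting materials, become bonds of the new ring. That ring has five atoms, with sulfur and nitrogen bonded to each other. In it C9 bears the benzene ring, C5 the methyl group and C1 its hydrogen.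

We have computed 37 reactions of this reaction's class ourselves and counted them into a card (a summary in numbers, counted over reactions of one class); as drawn, each of them is a 1,3-dipolar cycloaddition of a nitrile sulfide to an alkyne; they all pair a nitrile sulfide with a terminal alkyne; for each the path counted is the one that bonds the substituted carbon of the alkyne to the carbon end of the dipole. A barrier counts from the separated molecules; all energies are electronic, at ωB97M-V/def2-TZVP//B3LYP-D3(BJ)/def2-SVP in the gas phase. The card's barriers have a median of 11.8 kcal/mol; eight of ten lie between 10.7 kcal/mol and 12.5 kcal/mol. Estimating each member by the median of all the others gives a mean absolute error of 0.6 kcal/mol, and 100% of the members come out within two kcal/mol. Estimated from the other members alone, this reaction's barrier is 11.8 kcal/mol. Computed for this reaction itself, the barrier is 13.6 kcal/mol. That lies over the upper end of the span of the card's middle eight tenths. Estimate and calculation lie 1.8 kcal/mol apart, the estimate too low; on the mean the card errs by 0.6 kcal/mol, so this miss is the larger. At the saddle point, C9-C5 spans 2.38 Å to 2.40 Å over the card's middle eight tenths, is estimated at 2.38 Å and calculated at 2.32 Å; S4-C1 spans 2.66 Å to 2.68 Å over the card's middle eight tenths, is estimated at 2.67 Å and calculated at 2.65 Å.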